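Both reactions share the alkyne `OC[C:7]#[CH:1]`, in which C7 bears a hydroxymethyl group and C1 bears a hydrogen. Its partner in one member is `CC/[CH:6]=[N+:8](/C)[CH2-:2]`, with an ethyl group on C6, and in the other `C/[N+:8]([CH2-:2])=[CH:6]/[C:4](C)=O`, with an acetyl group on C6. Both partners carry a methyl group and a formal positive charge on N8, and a formal negative charge on the methylene end C2. The ethyl member is drawn as `CC/[CH:6]=[N+:8](/C)[CH2-:2].OC[C:7]#[CH:1]>>CC[C@@H:6]1[N:8](C)[CH2:2][C:7](CO)=[CH:1]1`, and the acetyl member is drawn alike with its own group on C6. Two bonds form, C6-C1 and C2-C7. The product holds a five-membered ring containing N8. In the drawn product C1-C7 drops to a double bond and C6-N8 drops to a single bond. The one group that differs sits on C6, an atom that gains a bond.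

The forecaster reasoned that a hydroxymethyl group would leave the alkyne a poor electron acceptor. The height of the filled frontier orbital of the dipole should then govern the step. An ethyl group on C6 was thought to leave that orbital high. An acetyl group should pull electron density out of the dipole by conjugation and lower that orbital; it should also stabilize the starting dipole by spreading negative charge onto the carbonyl oxygen. Bending the conjugated system at the transition state should demand more distortion energy as well. The forecaster concluded that the ethyl member would have the lower barrier, and it guessed a figure for the gap.

Energies are given in electronic energy at ωB97M-V/def2-TZVP//B3LYP-D3(BJ)/def2-SVP in the gas phase, unless something else is named, and a barrier is counted from the separated molecules. The blind forecast that the ethyl member would have the lower barrier holds: the barrier in electronic energy above the separated molecules at ωB97M-V/def2-TZVP//B3LYP-D3(BJ)/def2-SVP in the gas phase for the acetyl member, 4.7 kcal/mol, is higher than that for the ethyl member, -0.3 kcal/mol. The barrier in electronic energy above the separated molecules at ωB97M-V/def2-TZVP//B3LYP-D3(BJ)/def2-SVP in the gas phase of the ethyl member lies 5.0 kcal/mol below that of the acetyl member. As for the size of that gap, the blind forecast of 3.0 kcal/mol for the gap by which the ethyl member would lie below the other, both barriers taken in electronic energy above the separated molecules at ωB97M-V/def2-TZVP//B3LYP-D3(BJ)/def2-SVP in the gas phase, came out 2.0 kcal/mol too small, which counts as a hit.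

The bond to ask about next is C6-C1, formed at the carbon that carries the group. In the calculation, C6-C1 at the transition state of the acetyl member, 2.48 Å, and that bond at the transition state of the ethyl member, 2.50 Å, are about the same. At the methylene end the bond in question is C2-C7. The optimised structures show that C2-C7 at the transition state of the ethyl member, 2.55 Å, is longer than that bond at the transition state of the acetyl member, 2.31 Å. Within the acetyl member, C2-C7 at the transition state of the acetyl member, 2.31 Å, is shorter than C6-C1, 2.48 Å. Within the ethyl member, C2-C7 at the transition state of the ethyl member, 2.55 Å, is longer than C6-C1, 2.50 Å.

How far have the two bonds come at these points? For this question, the bond orders are of Wiberg's kind, in the IAO basis, at B3LYP-D3(BJ)/def2-SVP. The mean share of their change in bond order that the two forming bonds have made at the transition state of the acetyl member, 24%, is larger than that at the transition state of the ethyl member, 17%. C6-C1 and C2-C7 are about equally far along at the transition state of the ethyl member, and the synchronicity at the transition state of the acetyl member, 0.88, is smaller than that at the transition state of the ethyl member, 0.97. The transition state is early in both members. The path ends at the two products, `CC[C@H]1C=C(CO)CN1C` and `CC(=O)[C@@H]1C=C(CO)CN1C`, and the reaction energy in electronic energy between the separate, relaxed molecules of the two sides at ωB97M-V/def2-TZVP//B3LYP-D3(BJ)/def2-SVP in the gas phase for the ethyl member, -87.6 kcal/mol, is lower than that for the acetyl member, -72.7 kcal/mol.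

Does the barrier go along with the C2-C7 distance at the transition state in this pair?

In this pair the lower barrier in electronic energy above the separated molecules at ωB97M-V/def2-TZVP//B3LYP-D3(BJ)/def2-SVP in the gas phase goes with the longer C2-C7 distance at the transition state.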